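All the forecaster could see was the structures of this step, the bonds that change, the level and the medium. Every number of the calculation stayed out of its sight. The drawing it worked from is this: `O=[S@:4]1[CH2:7][C:8](Oc2ccccc2)=[CH:2][CH2:5][O:9]1>>O=[S:4]=[O:9].c1ccc(O[C:8](=[CH2:7])[CH:2]=[CH2:5])cc1`.

As drawn, from left to right, this step is a retro-hetero-Diels-Alder loss of sulfur dioxide from a sultine to a diene.

Read the left side the way any chemist reads a drawing. The ring has six members: S4, C7, C8, C2, C5 and O9, in that order, with O9 closing back onto S4. S4 carries one further oxygen as a double bond, C7 and C5 are methylene carbons, C8 and C2 share the ring double bond, and C8 bears the phenoxy group. Two bonds break, C7-S4 and C5-O9. O9-S4 rises to a double bond, so the sulfur leaves with both of its oxygens as sulfur dioxide. In the carbon chain left behind, C7-C8 and C2-C5 each rise to a double bond and C8-C2 drops to a single bond, which gives a diene with the phenoxy group on an inner carbon.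

The forecaster reasoned that the phenoxy group would make the emerging diene electron rich. It argued that this group would ease the loss of the carbon-sulfur bond. That bond should be the longer and weaker one in the reactant. The carbon-oxygen bond at C5 should be shorter and stiffer, and it was expected to stretch less. The forecaster pictured both bonds as partly broken at the transition state. It thought the step would come out about even in energy or mildly uphill, so the transition state should sit near the middle of the path. The forecaster judged the ring to be fragile, and it expected a barrier suited to a step that runs on gentle warming.

Now the calculation, beginning on the sulfur side of the ring, where the path opens with C7-S4 measuring 1.85 Å at the reactant end of the path and reaches C7-S4 measuring 2.16 Å at the transition state. The forecast of 2.48 Å for C7-S4 came out 0.32 Å too long.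

The oxygen side comes next, with C5-O9 measuring 1.43 Å at the reactant end of the path, then C5-O9 measuring 1.97 Å at the transition state. The forecast of 2.08 Å for C5-O9 came out 0.11 Å too long, which counts as a hit. But the guess that C5-O9 would stretch less than C7-S4 does not hold: it has stretched more at the transition state.

The motion across the top of the path is a real one, with a single imaginary frequency of 351i cm-1. C7-S4 makes up 19% of the stretching of the two breaking bonds in the imaginary mode, and C5-O9 makes up 81% of the stretching of the two breaking bonds in the imaginary mode.

How far has the whole ring come at that point? The bond orders are of Wiberg's kind, in the IAO basis and the charges are IAO charges, at B3LYP-D3(BJ)/def2-SVP. Along the carbon chain the calculation has a bond order of 1.25 for C7-C8 at the transition state, a bond order of 1.45 for C2-C5 and a bond order of 1.38 for C8-C2. The sulfur and its ring oxygen stand at a bond order of 1.08 for O9-S4. For the two bonds that break, the bond order of C7-S4 at the transition state, 0.50, is larger than that of C5-O9, 0.39. C7-S4 has covered 46% of the way to its product bond order at the transition state, and C5-O9 has covered 60% of the way to its product bond order. The two breaking bonds have made 53% of their change in bond order on average. The blind forecast that the transition state would be central holds: the transition state is central.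

The charges come in pairs, one for each end of the comparison. The ring oxygen pairs O9 with a charge of -0.56 e at the reactant end of the path with O9 with a charge of -0.70 e at the transition state. The sulfur pairs S4 with a charge of 1.25 e at the reactant end of the path with S4 with a charge of 1.28 e at the transition state. Of the two methylene carbons, the calculation pairs C5 with a charge of -0.05 e at the reactant end of the path with C5 with a charge of -0.12 e at the transition state. The other one pairs C7 with a charge of -0.42 e at the reactant end of the path with C7 with a charge of -0.41 e at the transition state.

That leaves the energy. Energies are given in electronic energy at ωB97M-V/def2-TZVP//B3LYP-D3(BJ)/def2-SVP in the gas phase, unless something else is named, and a barrier is counted from the minimum at the reactant end of the path. Across the full step the calculation has a 5.6 kcal/mol reaction energy in electronic energy between the minima at the two ends of the path at ωB97M-V/def2-TZVP//B3LYP-D3(BJ)/def2-SVP in the gas phase. The top of the path comes out as a barrier of 21.0 kcal/mol in electronic energy above the minimum at the reactant end of the path at ωB97M-V/def2-TZVP//B3LYP-D3(BJ)/def2-SVP in the gas phase. The blind forecast of 26.0 kcal/mol for the barrier in electronic energy above the minimum at the reactant end of the path at ωB97M-V/def2-TZVP//B3LYP-D3(BJ)/def2-SVP in the gas phase came out 5.0 kcal/mol too high.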